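Bonds to account for in `C/[CH:2]=[CH:8]/[CH:9]=[CH2:4].C1COC(C[CH:3]=[O:7])O1>>C[C@H:2]1[CH:8]=[CH:9][CH2:4][O:7][C@@H:3]1CC1OCCO1`: C2-C3 forms and C4-O7 forms. C3-O7 drops to a single bond. C2-C8 drops to a single bond. C9-C4 drops to a single bond. C8-C9 rises to a double bond. Reading the labels: C2 carries the methyl group, and C4 is the methylene end of the chain. C3 is the carbonyl carbon, O7 is its oxygen, and C3 also carries the side chain with the ring of two oxygens. That ring keeps all its bonds as drawn. In the product, C2, C8, C9, C4, O7 and C3 make up a six-membered ring.

The step drawn here, read from left to right, is a hetero-Diels-Alder reaction of a diene with a heterodienophile.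

The saddle point was optimised at B3LYP-D3(BJ)/def2-SVP, and so were the minima on both sides. Every other level in these notes is a single point on those geometries. At the saddle point the reacting atoms form a ring of six atoms, and the shape is exo.

Open questions for this one saddle point. How high does it lie above the separated diene and carbonyl partner? What is the step worth between the relaxed molecules on its two sides? And how far do those two numbers differ from level to level?

Convention for everything below: unless something else is named, barriers are counted from the separated molecules and given in electronic energy, in the gas phase, at B3LYP-D3(BJ)/def2-SVP. On the optimised structures, the calculation has a barrier of 19.0 kcal/mol above the separated molecules, in electronic energy at B3LYP-D3(BJ)/def2-SVP in the gas phase. The two sides of the step come with a -24.4 kcal/mol reaction energy between the separate, relaxed molecules of the two sides, in electronic energy at B3LYP-D3(BJ)/def2-SVP in the gas phase. Those two entries are my reference for every shift in these notes.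

Now the single points, one functional after another, each on those same structures. What does the first one give? The saddle point carries a barrier of 28.6 kcal/mol above the separated molecules, in electronic energy at B3LYP/def2-SVP//B3LYP-D3(BJ)/def2-SVP in the gas phase. For the step as a whole there is a -16.5 kcal/mol reaction energy between the separate, relaxed molecules of the two sides, in electronic energy at B3LYP/def2-SVP//B3LYP-D3(BJ)/def2-SVP in the gas phase. In electronic energy in the gas phase, the change from B3LYP-D3(BJ)/def2-SVP to B3LYP/def2-SVP//B3LYP-D3(BJ)/def2-SVP raises the barrier, counted from the separated molecules, by 9.6 kcal/mol.

Staying with that basis set, what does the next functional give? The saddle point now carries a barrier of 17.4 kcal/mol above the separated molecules, in electronic energy at PBE0-D3(BJ)/def2-SVP//B3LYP-D3(BJ)/def2-SVP in the gas phase. The step as a whole has a -32.7 kcal/mol reaction energy between the separate, relaxed molecules of the two sides, in electronic energy at PBE0-D3(BJ)/def2-SVP//B3LYP-D3(BJ)/def2-SVP in the gas phase. In electronic energy in the gas phase, the change from B3LYP-D3(BJ)/def2-SVP to PBE0-D3(BJ)/def2-SVP//B3LYP-D3(BJ)/def2-SVP lowers the barrier, counted from the separated molecules, by 1.6 kcal/mol.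

The next entry changes both the functional and the basis set. Here the saddle point carries a barrier of 21.9 kcal/mol above the separated molecules, in electronic energy at M06-2X/6-31G(d)//B3LYP-D3(BJ)/def2-SVP in the gas phase. The two sides come with a -31.2 kcal/mol reaction energy between the separate, relaxed molecules of the two sides, in electronic energy at M06-2X/6-31G(d)//B3LYP-D3(BJ)/def2-SVP in the gas phase. In electronic energy in the gas phase, the change from B3LYP-D3(BJ)/def2-SVP to M06-2X/6-31G(d)//B3LYP-D3(BJ)/def2-SVP raises the barrier, counted from the separated molecules, by 2.9 kcal/mol.

The final single point again changes both the functional and the basis set. What does the saddle point carry there? The calculation has a barrier of 26.4 kcal/mol above the separated molecules, in electronic energy at ωB97M-V/def2-TZVP//B3LYP-D3(BJ)/def2-SVP in the gas phase. For the two sides there is a -25.4 kcal/mol reaction energy between the separate, relaxed molecules of the two sides, in electronic energy at ωB97M-V/def2-TZVP//B3LYP-D3(BJ)/def2-SVP in the gas phase. In electronic energy in the gas phase, the change from B3LYP-D3(BJ)/def2-SVP to ωB97M-V/def2-TZVP//B3LYP-D3(BJ)/def2-SVP raises the barrier, counted from the separated molecules, by 7.4 kcal/mol.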